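A trifluoromethyl group, a methyl group and a benzene ring bearing an acetoxy group sit on the reacting atoms of the step `CC(=O)Oc1cc[c:9]([O:4]/[C:6](C(F)(F)F)=[N:7]/C)cc1>>CC(=O)Oc1cc[c:9]([N:7](C)[C:6](C(F)(F)F)=[O:4])cc1`. The step drawn here, read from left to right, is a Chapman rearrangement.

The reactant is an aryl imidate. Its central carbon C6 carries three partners: the trifluoromethyl group, the oxygen O4 through a single bond and the nitrogen N7 through a double bond. N7 also bears the methyl group, and O4 links C6 to the ring carbon C9. The atoms C9, O4, C6 and N7 are joined in that sequence, which places C9 and N7 three bonds apart. The molecule contains one six-membered carbon ring. This benzene ring has two oxygen substituents in a para relationship: O4 stands on C9, and the opposite ring carbon bears the acetoxy group, an ester. The two ring carbons next to C9 each bear a hydrogen atom.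

The product is an isomeric amide. C9-N7 forms, joining the ring carbon to the nitrogen, and C9-O4 breaks. O4-C6 rises to a double bond, and C6-N7 drops to a single bond. On the product side, O4 is a carbonyl oxygen with C6 as its sole partner. N7 is bonded to three carbons: the methyl carbon, the ring carbon C9 and the carbonyl carbon C6. The carbonyl carbon C6 has N7, O4 and the trifluoromethyl group as its partners.

One set of geometries, optimised at B3LYP-D3(BJ)/def2-SVP, serves both levels; by reaction energy is meant the difference between the reactant and the product, each at its lowest located minimum; the comparison is of electronic energies in the gas phase. This step's reaction energy reads -19.7 kcal/mol at B3LYP/def2-SVP and -22.0 kcal/mol at B3LYP-D3(BJ)/def2-SVP; that is a shift of -2.3 kcal/mol. For this class (151 counted steps), the same change of level shifts the reaction energy by -2.4 kcal/mol in the median, by -3.4 kcal/mol to -1.7 kcal/mol in eight of ten; this step, one of those counted, lies inside that span. For a further step in this class, the estimate of the reaction energy at B3LYP-D3(BJ)/def2-SVP is the value at B3LYP/def2-SVP less 2.4 kcal/mol, give or take 1.0 kcal/mol, that span's farthest reach from its median; the margin tells how well the one level can stand in for the other in this class, not how accurate either is. For this step the rule yields -19.7 kcal/mol less 2.4 kcal/mol, that is -22.1 kcal/mol; at B3LYP-D3(BJ)/def2-SVP the calculation gives -22.0 kcal/mol; 0.1 kcal/mol apart, inside the margin.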